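On seeing the two structures, the forecaster thought of a ring carrying four carbons in a row meeting a triple bond. It reasoned that both new bonds would close within one transition state. What has to be fixed before anything else is who is who: partner A is `C[c:3]1[cH:8][cH:4]c(=O)o[cH:9]1`, which bears C3, C4, C8 and C9, and partner B is `C[C:7]#[C:5]OC`, which bears C5 and C7. As drawn, C4-C5 forms and C9-C7 forms. The product `COC1=C(C)[C@H]2OC(=O)[C@@H]1C=C2C` is a bicycle in which the ester group has become a bridge.

What did the forecaster need to know in order to name two lengths? It reasoned that the carbonyl group would pull electron density out of the ring of partner A. It thought that the methoxy group on C5 would push density along the triple bond onto C7. The forecaster concluded that C7 should be the nucleophilic end of partner B and that C5 should be the electrophilic end. On the ring, C9 next to the ring oxygen was thought to be the more electrophilic terminus, while C4 beside the carbonyl carbon was thought to be the more nucleophilic one. The forecaster inferred that C7 would pair with C9 and that this contact should be the shorter of the two at the saddle point. It expected the rigid triple bond to limit the difference.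

What would set the height of the barrier? The forecaster argued that a linear triple bond would have to bend. It reasoned that the ring would have to give up its delocalisation and distort toward the bicycle. The methoxy group should help, in the forecaster's view, and the starting complex was thought to be weakly bound. As for the place of the saddle point, the forecaster judged that lengths between those of the complex and those of the product should make it central.

Now the answers, one question at a time. Is there a genuine saddle point at all? The optimised structure has a single imaginary frequency of 474i cm-1, and the path has a single stage. How long is the contact at the carbonyl side of the ring? The calculation finds a C4-C5 distance of 2.26 Å at the transition state. On this length, the forecast of 2.35 Å for C4-C5 was 0.09 Å too long, which counts as a hit. What of the contact beside the ring oxygen? There the same structure shows a C9-C7 distance of 2.24 Å. The forecast of 2.15 Å for C9-C7 was 0.09 Å too short, which counts as a hit. Set side by side, C4-C5 at the transition state, 2.26 Å, and C9-C7, 2.24 Å, are about the same.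

A length alone does not tell how much of a bond is there, and a second yardstick is needed. For what comes next, by bond order is meant the Wiberg bond order in the IAO basis, by charge the IAO charge. Computed on that footing, the bond order of C4-C5 at the transition state, 0.28, and that of C9-C7, 0.31, are about the same. The triple bond of partner B is the next thing to ask about, and it keeps a C5-C7 bond order of 2.31 at the transition state. How much of the whole journey does this amount to? In the calculation, the two forming bonds have made 31% of their change in bond order on average. Regarding the place of the saddle point along the path, the blind forecast that the transition state would be central does not hold: the saddle point is early.

Where does the path end? The new bonds settle at a C4-C5 distance of 1.53 Å at the product end of the path and a C9-C7 distance of 1.53 Å. An energy is now required, and with it a convention: the level is B3LYP-D3(BJ)/def2-SVP in the gas phase and the energies are given in electronic energy, unless something else is named; a barrier is counted from the complex of the two partners. The closing of the bicycle comes with a -35.7 kcal/mol reaction energy in electronic energy between the minima at the two ends of the path at B3LYP-D3(BJ)/def2-SVP in the gas phase. Does the medium matter for the climb? For a polar continuum, going from the gas phase to the SMD (solvation model based on density) continuum model of acetonitrile at B3LYP-D3(BJ)/def2-SVP, in electronic energy, moves the barrier, counted from the complex of the two partners, by 0.9 kcal/mol, which counts as about the same. How high, finally, is the climb itself? The saddle point stands at a barrier of 28.1 kcal/mol in electronic energy above the complex of the two partners at B3LYP-D3(BJ)/def2-SVP in the gas phase. Against that figure, the blind forecast of 25.0 kcal/mol for the barrier in electronic energy above the complex of the two partners at B3LYP-D3(BJ)/def2-SVP in the gas phase was 3.1 kcal/mol too low.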